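Look at the reaction with its labels: `C[C:2](=[O:6])/[CH:5]=[C:4](/c1ccccc1Cl)[CH3:7]>>C/[C:2]([OH:6])=[CH:5]/[C:4](c1ccccc1Cl)=[CH2:7]`. What sits on the reacting atoms? C2 carries a methyl group and the carbonyl oxygen O6. C4 carries a chlorophenyl ring and the methyl carbon C7, and C5, with its one hydrogen, joins C2 to C4. H7 starts on C7, and O6 stands at the other end of a chain you can count off: C7, C4, C5, C2, O6.

Now compare the two sides. H7-O6 forms and H7-C7 breaks. C7-C4 rises to a double bond, and so does C5-C2. C4-C5 drops to a single bond, and so does C2-O6. As drawn, from left to right, this step is a [1,5] sigmatropic shift of hydrogen from a methyl group, cis to the carbonyl group, to the oxygen of an enone or enal, giving a dienol.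

What does it cost to reach the saddle point? Where does the product lie? And how far do those numbers differ from one level to another? The saddle point and the minima on both sides were optimised at B3LYP-D3(BJ)/def2-SVP, in the gas phase, and every other level you meet in this case is a single point on those geometries.

Unless something else is named, an energy here is an electronic energy at B3LYP-D3(BJ)/def2-SVP in the gas phase, and a barrier is counted from the reactant at its lowest located minimum. The passage of H7 from C7 to O6 faces a barrier above the reactant at its lowest located minimum, in electronic energy at B3LYP-D3(BJ)/def2-SVP in the gas phase that comes to 26.4 kcal/mol. Keep the basis set, change the level, and the calculation arrives at a barrier above the reactant at its lowest located minimum, in electronic energy at B3LYP/def2-SVP//B3LYP-D3(BJ)/def2-SVP in the gas phase that comes to 27.1 kcal/mol. Now swap the basis set alone, and you meet a barrier above the reactant at its lowest located minimum, in electronic energy at B3LYP-D3(BJ)/6-31G(d)//B3LYP-D3(BJ)/def2-SVP in the gas phase that comes to 30.1 kcal/mol. Turn to a different functional with a different basis set, and the saddle point presents a barrier above the reactant at its lowest located minimum, in electronic energy at M06-2X/6-311+G(d,p)//B3LYP-D3(BJ)/def2-SVP in the gas phase that comes to 29.1 kcal/mol. Two levels remain, and they share a basis set. The first of them yields a barrier above the reactant at its lowest located minimum, in electronic energy at ωB97M-V/def2-TZVP//B3LYP-D3(BJ)/def2-SVP in the gas phase that comes to 29.5 kcal/mol. The second yields a barrier above the reactant at its lowest located minimum, in electronic energy at ωB97X-D/def2-TZVP//B3LYP-D3(BJ)/def2-SVP in the gas phase that comes to 29.9 kcal/mol.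

Now the other end of the path. Where does `C=C(/C=C(/C)O)c1ccccc1Cl` lie against `CC(=O)/C=C(\C)c1ccccc1Cl`? Taking the levels in the same order, you begin with a reaction energy between the reactant and the product, each at its lowest located minimum, in electronic energy at B3LYP-D3(BJ)/def2-SVP in the gas phase that comes to 8.1 kcal/mol. Next stands a reaction energy between the reactant and the product, each at its lowest located minimum, in electronic energy at B3LYP/def2-SVP//B3LYP-D3(BJ)/def2-SVP in the gas phase that comes to 9.9 kcal/mol. The basis set swap brings a reaction energy between the reactant and the product, each at its lowest located minimum, in electronic energy at B3LYP-D3(BJ)/6-31G(d)//B3LYP-D3(BJ)/def2-SVP in the gas phase that comes to 12.8 kcal/mol. The different functional brings a reaction energy between the reactant and the product, each at its lowest located minimum, in electronic energy at M06-2X/6-311+G(d,p)//B3LYP-D3(BJ)/def2-SVP in the gas phase that comes to 6.3 kcal/mol. The pair with the shared basis set has a reaction energy between the reactant and the product, each at its lowest located minimum, in electronic energy at ωB97M-V/def2-TZVP//B3LYP-D3(BJ)/def2-SVP in the gas phase that comes to 8.0 kcal/mol, and then a reaction energy between the reactant and the product, each at its lowest located minimum, in electronic energy at ωB97X-D/def2-TZVP//B3LYP-D3(BJ)/def2-SVP in the gas phase that comes to 9.1 kcal/mol.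

How does each level stand against the geometry's own? Back to the barrier, level by level. Going from B3LYP-D3(BJ)/def2-SVP to B3LYP/def2-SVP//B3LYP-D3(BJ)/def2-SVP, in electronic energy in the gas phase, moves the barrier, counted from the reactant at its lowest located minimum, by 0.7 kcal/mol, which counts as about the same. Next, going from B3LYP-D3(BJ)/def2-SVP to B3LYP-D3(BJ)/6-31G(d)//B3LYP-D3(BJ)/def2-SVP, in electronic energy in the gas phase, raises the barrier, counted from the reactant at its lowest located minimum, by 3.7 kcal/mol. Then, going from B3LYP-D3(BJ)/def2-SVP to M06-2X/6-311+G(d,p)//B3LYP-D3(BJ)/def2-SVP, in electronic energy in the gas phase, raises the barrier, counted from the reactant at its lowest located minimum, by 2.7 kcal/mol. For the pair, going from B3LYP-D3(BJ)/def2-SVP to ωB97M-V/def2-TZVP//B3LYP-D3(BJ)/def2-SVP, in electronic energy in the gas phase, raises the barrier, counted from the reactant at its lowest located minimum, by 3.1 kcal/mol. And lastly, going from B3LYP-D3(BJ)/def2-SVP to ωB97X-D/def2-TZVP//B3LYP-D3(BJ)/def2-SVP, in electronic energy in the gas phase, raises the barrier, counted from the reactant at its lowest located minimum, by 3.5 kcal/mol.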